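`O=[c:3]1[nH][c:5](O)[cH:6][nH:8]1`

Look at the ring of four atoms in which the bonds change at the saddle point: C3, C5, C6 and N8. Where do they sit in the starting molecule? In `O=[c:3]1[nH][c:5](O)[cH:6][nH:8]1` they belong to a five-membered ring. C3 is the carbonyl carbon, N8 is bonded to it and to C6, and C6 is bonded to C5, the carbon that carries the hydroxyl group. The remaining ring atom is a nitrogen that links C3 and C5.

What has to happen to reach `[H]/[N:8]=[CH:6]/[C:5]1(O)N[C:3]1=O`? C3-C5 forms, and N8-C3 breaks. Between them, N8-C6 rises to a double bond and C5-C6 drops to a single bond. You can read the result off the drawing: C3, C5 and the linking nitrogen now make a three-membered ring, and the imine arm made of C6 and N8 hangs from C5.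

The saddle point and the minima on both sides of it were optimised at B3LYP-D3(BJ)/def2-SVP, and every other level named below is a single point on those structures. Before you hear an energy, take down the convention: the level is B3LYP-D3(BJ)/def2-SVP in the gas phase and the energies are given in electronic energy, unless something else is named; a barrier is counted from the minimum at the reactant end of the path.

Now the open questions. How high is the barrier for this step? How does the number differ when the level is changed? What does the dispersion term contribute?

Take the dispersion term to begin with: at B3LYP-D3(BJ)/def2-SVP, in electronic energy, the D3(BJ) dispersion term moves the barrier, counted from the minimum at the reactant end of the path, by 0.0 kcal/mol, which counts as about the same. Next comes the other level, where going from B3LYP-D3(BJ)/def2-SVP to M06-2X/def2-TZVP//B3LYP-D3(BJ)/def2-SVP, in electronic energy in the gas phase, raises the barrier, counted from the minimum at the reactant end of the path, by 3.1 kcal/mol.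

With the shifts in hand, you can take down the barriers themselves: keeping the structures of the saddle point and of the minima on both sides as B3LYP-D3(BJ)/def2-SVP gave them, the barrier in electronic energy above the minimum at the reactant end of the path in the gas phase is 84.8 kcal/mol at B3LYP-D3(BJ)/def2-SVP, 84.8 kcal/mol at B3LYP/def2-SVP and 87.9 kcal/mol at M06-2X/def2-TZVP.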